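`O=[S:2]1(=O)[CH2:9][CH:5]=[CH:7][CH2:3]1>>O=[S:2]=O.[CH2:9]=[CH:5][CH:7]=[CH2:3]`

`CO[C:7]1=[CH:5][CH2:9][S:2](=O)(=O)[CH2:3]1>>CO[C:7]([CH:5]=[CH2:9])=[CH2:3].O=[S:2]=O`

Read from left to right, both reactions drawn here are of one class: each is a cheletropic loss of sulfur dioxide from a 3-sulfolene to a diene.

One thing separates the two starting rings: C7 carries a hydrogen in the hydrogen member and a methoxy group in the methoxy member. Each reactant is a five-membered ring of four carbons and one sulfur, and the sulfur bears two oxygens. The ring holds one carbon-carbon double bond, C5-C7, and two methylene carbons, C9 and C3, each bonded to S2. In both members, two bonds break, C9-S2 and C3-S2, and S2 leaves with its two oxygens. C5-C7 drops to a single bond, while C9-C5 and C7-C3 each rise to a double bond. The changed group sits on C7, which has no bond to S2 and is bonded directly to C3, a carbon that loses its bond to S2. The products are sulfur dioxide and an open four-carbon diene: butadiene from the hydrogen member and, from the methoxy member, a diene with the methoxy group on C7, an inner carbon of the chain.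

No structure is optimised anew for either level: the geometries are those of B3LYP-D3(BJ)/def2-SVP; a barrier means, for both members, the height above the reactant at its lowest located minimum; no lower barrier is named where the two lie within 1.0 kcal/mol; all barriers here are electronic energies in the gas phase. At B3LYP-D3(BJ)/def2-SVP one finds a barrier of 19.3 kcal/mol for the hydrogen member and of 20.6 kcal/mol for the methoxy member, a gap of 1.3 kcal/mol with the hydrogen member as the lower. At ωB97M-V/def2-TZVP the barrier is 33.4 kcal/mol for the hydrogen member and 34.4 kcal/mol for the methoxy member; with 1.0 kcal/mol between the two, the barriers are too close to call. The hydrogen member's barrier moves by +14.1 kcal/mol from B3LYP-D3(BJ)/def2-SVP to ωB97M-V/def2-TZVP, the methoxy member's by +13.8 kcal/mol; taken as the methoxy member's barrier less the hydrogen member's, the gap is +1.3 kcal/mol at B3LYP-D3(BJ)/def2-SVP and +1.0 kcal/mol at ωB97M-V/def2-TZVP, a move of 0.3 kcal/mol. For the 397 pairs counted in this class, which 293 reactions make up, the sizes of the moves have these medians: 13.9 kcal/mol for a barrier, 0.6 kcal/mol for a gap; for eight of ten gaps the move is 1.1 kcal/mol or less; of the 225 pairs whose gap is called at B3LYP-D3(BJ)/def2-SVP, the order is kept at ωB97M-V/def2-TZVP by 188, turned round by none and too close to call for 37; this pair is among those counted. When a further pair of the class is taken up, the gap at B3LYP-D3(BJ)/def2-SVP carries over to ωB97M-V/def2-TZVP as it is, within 1.1 kcal/mol in eight cases of ten; a single barrier is another matter: its median move, 13.9 kcal/mol, is at least twice the gap's, 0.6 kcal/mol; how true either level is lies outside these numbers. This pair's own move of the gap, 0.3 kcal/mol, lies within the 1.1 kcal/mol of eight in ten; and the order that is called at B3LYP-D3(BJ)/def2-SVP cannot be called at ωB97M-V/def2-TZVP.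

How often such an estimate holds was counted on some computed cases of the class; for further cases it may hold less often.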